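`c1cc(C2OCCO2)c[n:6]c1.[CH2:7]1[O:1][O:5]1`

We begin at the atoms that react. N6 is a ring nitrogen with two ring carbons as its neighbours and nothing else on it, and one of those neighbours is bonded to the carbon that carries a five-membered ring with two oxygens. Its partner is a three-membered ring: O1 and O5 are bonded to each other, and both are bonded to the methylene carbon C7. We write the step on the board: `c1cc(C2OCCO2)c[n:6]c1.[CH2:7]1[O:1][O:5]1>>c1cc(C2OCCO2)c[n+:6]([O-:1])c1.[CH2:7]=[O:5]`. As drawn, from left to right, this step is an oxidation of a pyridine at nitrogen to its N-oxide by a dioxirane.

Now we compare the two sides. N6-O1 forms, O1-O5 breaks, O1-C7 breaks, and O5-C7 rises to a double bond. N6 ends with a positive formal charge and O1 with a negative one, while C7 and O5 leave as a separate molecule. How high is the barrier between these two sides? And how far does that number differ from level to level?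

The saddle point and the minima on both sides are optimised at B3LYP-D3(BJ)/def2-SVP in the gas phase, and every other level here is a single point on those geometries. What follows is electronic energy at B3LYP-D3(BJ)/def2-SVP in the gas phase, with each barrier counted from the separated molecules, wherever nothing else is named.

We take the shifts before the barriers. We start with the level that carries the functional's name without the D3(BJ) tag: set against B3LYP-D3(BJ)/def2-SVP, B3LYP/def2-SVP//B3LYP-D3(BJ)/def2-SVP raises the barrier, counted from the separated molecules, by 2.9 kcal/mol; both barriers are in electronic energy in the gas phase. Then we change the functional and keep the basis set: set against B3LYP-D3(BJ)/def2-SVP, PBE0-D3(BJ)/def2-SVP//B3LYP-D3(BJ)/def2-SVP raises the barrier, counted from the separated molecules, by 3.7 kcal/mol; both barriers are in electronic energy in the gas phase. Keeping that functional, we now change the basis set: set against B3LYP-D3(BJ)/def2-SVP, PBE0-D3(BJ)/def2-TZVP//B3LYP-D3(BJ)/def2-SVP raises the barrier, counted from the separated molecules, by 4.3 kcal/mol; both barriers are in electronic energy in the gas phase. One level remains on our list: set against B3LYP-D3(BJ)/def2-SVP, ωB97X-D/def2-SVP//B3LYP-D3(BJ)/def2-SVP raises the barrier, counted from the separated molecules, by 8.7 kcal/mol; both barriers are in electronic energy in the gas phase.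

Now the barriers themselves, in the same order. On the geometry's own level, the step has a barrier of 9.6 kcal/mol at B3LYP-D3(BJ)/def2-SVP in the gas phase, in electronic energy, above the separated molecules. Next on the board we write a barrier of 12.5 kcal/mol at B3LYP/def2-SVP//B3LYP-D3(BJ)/def2-SVP in the gas phase, in electronic energy, above the separated molecules. Then comes a barrier of 13.3 kcal/mol at PBE0-D3(BJ)/def2-SVP//B3LYP-D3(BJ)/def2-SVP in the gas phase, in electronic energy, above the separated molecules. The basis set change brings us to a barrier of 13.9 kcal/mol at PBE0-D3(BJ)/def2-TZVP//B3LYP-D3(BJ)/def2-SVP in the gas phase, in electronic energy, above the separated molecules. The remaining entry is a barrier of 18.3 kcal/mol at ωB97X-D/def2-SVP//B3LYP-D3(BJ)/def2-SVP in the gas phase, in electronic energy, above the separated molecules.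

What separates the two ends of the step, once the products stand apart? We keep the same order and begin with a -34.7 kcal/mol reaction energy at B3LYP-D3(BJ)/def2-SVP in the gas phase, in electronic energy, between the separate, relaxed molecules of the two sides. Beside it we place a -33.8 kcal/mol reaction energy at B3LYP/def2-SVP//B3LYP-D3(BJ)/def2-SVP in the gas phase, in electronic energy, between the separate, relaxed molecules of the two sides. Then we have a -33.3 kcal/mol reaction energy at PBE0-D3(BJ)/def2-SVP//B3LYP-D3(BJ)/def2-SVP in the gas phase, in electronic energy, between the separate, relaxed molecules of the two sides. The next line holds a -31.0 kcal/mol reaction energy at PBE0-D3(BJ)/def2-TZVP//B3LYP-D3(BJ)/def2-SVP in the gas phase, in electronic energy, between the separate, relaxed molecules of the two sides. We close the column with a -32.2 kcal/mol reaction energy at ωB97X-D/def2-SVP//B3LYP-D3(BJ)/def2-SVP in the gas phase, in electronic energy, between the separate, relaxed molecules of the two sides.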